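Which bonds are made and broken in `O=[N+]([O-])c1ccc(-c2ccc(-[c:1]3[o:2][c:7](=O)[s:4][n:3]3)cc2)cc1>>O=[C:7]=[O:2].O=[N+]([O-])c1ccc(-c2ccc([C:1]#[N+:3][S-:4])cc2)cc1`, and how far does the barrier of this step depend on the way it is calculated?

The step drawn here, read from left to right, is a loss of carbon dioxide from a 1,3,4-oxathiazol-2-one to a nitrile sulfide. Two bonds have to break, C1-O2 and S4-C7, and two others change their order: C1-N3 rises to a triple bond and C7-O2 rises to a double bond. No pair of atoms that stands unbonded in the reactant becomes bonded in the products.

Now look at the reactant. It has a five-membered ring, and going round it you meet C1, O2, C7, S4, N3 and then C1 again. C7 lies between oxygen and sulfur and carries a carbonyl oxygen outside the ring. C1 lies between O2 and N3 and carries a benzene ring. That benzene ring bears, para to C1, a second benzene ring, and the second ring bears, para to the link between the two, a nitro group. N3 and S4 are joined to each other, and the nitrogen-sulfur bond stays in place through the step.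

The two breaking bonds share no atom, so cutting both divides the ring into two pieces. One holds O2 and C7 with the carbonyl oxygen. The other holds C1, N3 and S4 with the two benzene rings and the nitro group.

In carbon dioxide, C7 now bears two double bonds, one to each oxygen. In the nitrile sulfide, C1 bears the triple bond to N3, N3 carries a formal positive charge, and S4 stands at the end of the chain with a formal negative charge.

On geometries from B3LYP-D3(BJ)/def2-SVP throughout: electronic energies in the gas phase, with barriers from the reactant at its lowest located minimum. 34.4 kcal/mol at B3LYP/def2-SVP, 34.3 kcal/mol at B3LYP-D3(BJ)/def2-SVP: this step's barrier moves by -0.1 kcal/mol between the two. That move has a median of -0.2 kcal/mol in its class (97 steps computed alike) and runs from -0.4 kcal/mol to -0.1 kcal/mol in eight of ten: this step lies at the upper edge of that span. The class's median move, -0.2 kcal/mol, is small: what counts on a next step of this class computed alike is the allowance: the barrier at B3LYP/def2-SVP with the median added came within 0.2 kcal/mol of the barrier at B3LYP-D3(BJ)/def2-SVP in eight of ten or more of these steps. For this step too the sum came within the allowance: 34.2 kcal/mol, 0.1 kcal/mol from its barrier at B3LYP-D3(BJ)/def2-SVP. This step's barrier is better taken from ωB97M-V/def2-TZVP, which on the same geometries gives 42.1 kcal/mol.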